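Start with the drawing, `C[C@:2]1(c2ccccc2F)[CH2:1][CH:7]=[N:3]1>>C/[C:2](c1ccccc1F)=[N:3]/[CH:7]=[CH2:1]`, and ask what sits on the reacting atoms. C2 carries a methyl group and a fluorophenyl group, its fluorine ortho to the point of attachment. C1 is a methylene group. C7 bears one hydrogen and is double-bonded to N3. The reactant holds a four-membered ring. As drawn, from left to right, this step is a four-electron ring opening of a 1-azetine. Read across the arrow, C1-C2 breaks, C1-C7 rises to a double bond, N3-C2 rises to a double bond, and C7-N3 drops to a single bond.

What has to be known next? How high is the saddle point between the two ends? Counted from where, by which method, in which medium? And does the number stay put when one of these changes?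

The terms come first: what follows is electronic energy at ωB97M-V/def2-TZVP on geometries from B3LYP-D3(BJ)/def2-SVP in the gas phase wherever nothing else is named, with each barrier counted from the reactant at its lowest located minimum. The calculation finds a barrier in electronic energy above the reactant at its lowest located minimum at ωB97M-V/def2-TZVP//B3LYP-D3(BJ)/def2-SVP in the gas phase that comes to 37.9 kcal/mol.

A sceptic asks about the zero. Is the minimum at the end of the path a starting point of its own? Taken as the zero, it yields a barrier in electronic energy above the minimum at the reactant end of the path at ωB97M-V/def2-TZVP//B3LYP-D3(BJ)/def2-SVP in the gas phase that comes to 37.9 kcal/mol.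

What happens to the number when the method alone changes? With the saddle point and the minima on both sides kept as optimised at B3LYP-D3(BJ)/def2-SVP, the barrier in electronic energy above the reactant at its lowest located minimum in the gas phase comes to 33.5 kcal/mol at B3LYP-D3(BJ)/def2-SVP, 34.5 kcal/mol at B3LYP/6-31G(d), 34.2 kcal/mol at B3LYP-D3(BJ)/6-31G(d), 37.5 kcal/mol at M06-2X/def2-TZVP and 37.9 kcal/mol at ωB97M-V/def2-TZVP.

Each change can also be held against the level that produced the geometries. One check: going from B3LYP-D3(BJ)/def2-SVP to B3LYP-D3(BJ)/6-31G(d)//B3LYP-D3(BJ)/def2-SVP, in electronic energy in the gas phase, moves the barrier, counted from the reactant at its lowest located minimum, by 0.7 kcal/mol, which counts as about the same. A second check: going from B3LYP-D3(BJ)/def2-SVP to B3LYP/6-31G(d)//B3LYP-D3(BJ)/def2-SVP, in electronic energy in the gas phase, moves the barrier, counted from the reactant at its lowest located minimum, by 1.0 kcal/mol, which counts as about the same. A third, with another functional: going from B3LYP-D3(BJ)/def2-SVP to M06-2X/def2-TZVP//B3LYP-D3(BJ)/def2-SVP, in electronic energy in the gas phase, raises the barrier, counted from the reactant at its lowest located minimum, by 4.0 kcal/mol.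

The medium is the last thing left to question. Going from the gas phase to a conductor-like polarizable continuum model of acetonitrile at B3LYP-D3(BJ)/def2-SVP, in electronic energy, moves the barrier, counted from the reactant at its lowest located minimum, by 0.0 kcal/mol, which counts as about the same, and going from the gas phase to a conductor-like polarizable continuum model of toluene at B3LYP-D3(BJ)/def2-SVP, in electronic energy, moves the barrier, counted from the reactant at its lowest located minimum, by 0.0 kcal/mol, which counts as about the same. Two further checks remain. Going from the gas phase to the SMD (solvation model based on density) continuum model of acetonitrile at B3LYP-D3(BJ)/def2-SVP, in electronic energy, moves the barrier, counted from the reactant at its lowest located minimum, by 0.8 kcal/mol, which counts as about the same, and going from the gas phase to the SMD (solvation model based on density) continuum model of toluene at B3LYP-D3(BJ)/def2-SVP, in electronic energy, moves the barrier, counted from the reactant at its lowest located minimum, by 0.7 kcal/mol, which counts as about the same.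

Where does the step lead, once the ring is open? The step shows a reaction energy of -6.9 kcal/mol in electronic energy between the minima at the two ends of the path at B3LYP-D3(BJ)/def2-SVP in the gas phase. It also shows a reaction energy of -2.2 kcal/mol in electronic energy between the minima at the two ends of the path at ωB97M-V/def2-TZVP//B3LYP-D3(BJ)/def2-SVP in the gas phase.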